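One drawing, and the first thought comes at once: `C[C:6](C)=[C:5]=O.c1coc([C:9]#[CH:4])c1>>C[C:6]1(C)[C:5](=O)[CH:4]=[C:9]1c1ccco1`. As drawn, from left to right, this step is a [2+2] cycloaddition of a ketene with an alkyne to a cyclobutenone. Partner A is `C[C:6](C)=[C:5]=O`, which bears C5 and C6, and partner B is `[CH:4]#[C:9]c1ccco1`, which bears C4 and C9.

The forecaster thought first of C5 as the electrophilic site, with a low-lying empty orbital. It expected the terminal carbon C4 to attack there. I read the drawing and commit to what it shows. C5 bears the oxygen. C6 bears two methyl groups. C9 bears the furyl group, and C4 bears one hydrogen. Two bonds must form: C6-C9 and C5-C4. C6-C5 drops to a single bond. In the product C4-C9 is drawn double.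

Back to the forecaster. The forecaster pictured C6-C9 as the bond that would close the ring. It argued that C6-C9 would stay very long at the transition state while C5-C4 would carry the interaction. The forecaster reasoned that the furyl group on C9 would ease a positive charge there. It thought that the two methyl groups on C6 would favour keeping C6-C9 long. It guessed a C5-C4 length on the way to a full bond and a C6-C9 length of a bond hardly formed.

Then the height of the climb. The forecaster reasoned that an alkyne would react less readily than an alkene because the new bonds would have to pull its linear geometry out of shape. It expected the furyl group and the dimethyl ketene to bring the barrier down again. The forecaster concluded that the transition state would be early since only one bond would have developed and the partners would have kept their shape.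

I leave the forecast there and turn to the calculation. What follows is electronic energy at PBE0-D3(BJ)/def2-TZVP on geometries from B3LYP-D3(BJ)/def2-SVP in the gas phase wherever nothing else is named, with each barrier counted from the complex of the two partners. How high is the climb? Keeping the structures of the saddle point and of the minima on both sides as B3LYP-D3(BJ)/def2-SVP gave them, the barrier in electronic energy above the complex of the two partners in the gas phase is 20.7 kcal/mol at B3LYP-D3(BJ)/def2-SVP, 18.5 kcal/mol at B3LYP-D3(BJ)/6-31G(d), 18.8 kcal/mol at PBE0-D3(BJ)/def2-SVP, 25.9 kcal/mol at ωB97X-D/def2-TZVP and 18.4 kcal/mol at PBE0-D3(BJ)/def2-TZVP. The blind forecast of 25.0 kcal/mol for the barrier in electronic energy above the complex of the two partners at PBE0-D3(BJ)/def2-TZVP//B3LYP-D3(BJ)/def2-SVP in the gas phase was 6.6 kcal/mol too high. And where does the path end? The far side brings a -49.9 kcal/mol reaction energy in electronic energy between the minima at the two ends of the path at PBE0-D3(BJ)/def2-TZVP//B3LYP-D3(BJ)/def2-SVP in the gas phase.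

Next I take the saddle point apart. What does bending each partner cost? The electronic distortion energy of partner B at B3LYP-D3(BJ)/def2-SVP in the gas phase, 5.5 kcal/mol, is smaller than that of partner A, 19.5 kcal/mol. Against that cost stands an electronic interaction energy of -10.5 kcal/mol between the two distorted partners at the transition state at B3LYP-D3(BJ)/def2-SVP in the gas phase. Which pair of orbitals lies closer? The gap from the HOMO of partner A to the LUMO of partner B at B3LYP-D3(BJ)/def2-SVP, 5.0 eV, is smaller than the gap from the HOMO of partner B to the LUMO of partner A at B3LYP-D3(BJ)/def2-SVP, 5.3 eV.

Now the geometry, one bond at a time. The optimised structure has a C6-C9 distance of 3.12 Å at the transition state. The forecast of 2.75 Å for C6-C9 was 0.37 Å too short. The other new bond comes out with a C5-C4 distance of 1.87 Å. The forecast of 2.05 Å for C5-C4 was 0.18 Å too long. For scale I look at the far end of the path, which has a C6-C9 distance of 1.54 Å at the product end of the path and a C5-C4 distance of 1.48 Å.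

Last question: how far have the bonds come? The bond orders are of Wiberg's kind, in the IAO basis and the charges are IAO charges, at B3LYP-D3(BJ)/def2-SVP. The saddle point carries a bond order of 0.08 for C6-C9 at the transition state and a bond order of 0.44 for C5-C4. On the two old bonds I read a bond order of 1.54 for C6-C5 and a bond order of 2.35 for C4-C9. C6-C9 stands at 8% of its change in bond order, and C5-C4 stands at 42% of its change in bond order. On average the two forming bonds stand at 25% of their change in bond order, with a synchronicity of 0.32 at the transition state. At the transition state, C5-C4 is further along than C6-C9. The blind forecast that the transition state would be early holds: this is an early transition state.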